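The forecaster could see the structures, the bonds that change, the level, the medium and what was asked. It could see no number of the calculation. The step it looked at is `N#CC[C:3](CCC/[CH:7]=[CH:5]/[CH:4]=[CH2:6])=[CH2:9]>>N#CC[C@:3]12CCC[C@@H:7]1[CH:5]=[CH:4][CH2:6][CH2:9]2`.

The step drawn here, read from left to right, is an intramolecular Diels-Alder reaction.

What does the drawing show? C3 carries the cyanomethyl group and is double-bonded to C9, a methylene end. A chain of three methylene groups ties C3 to C7, which is one end of the diene C7, C5, C4, C6. The other end, C6, is a terminal methylene. Two bonds form, C6-C9 and C7-C3. The new C7-C3 bond closes a five-membered ring with the chain, and the new C6-C9 bond closes a six-membered ring. C4-C5 rises to a double bond, while C6-C4, C5-C7 and C9-C3 each drop to a single bond. C3 ends up as a quaternary carbon. The transition state here is trans: the two rings meet at a reacting carbon-carbon bond, and the two atoms on its carbons that lie in neither ring are on opposite sides of that bond.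

How high a climb should this be? The forecaster judged that neither partner was strongly activated. It reasoned that the diene carried only alkyl substitution at C7 and that the cyanomethyl group could withdraw only weakly through bonds. The barrier should then resemble that of plain hydrocarbon partners. The tether should lower it somewhat by holding the two ends near each other. Bending the short tether into the trans arrangement should raise it, and the quaternary centre forming at C3 should raise it as well.

How should the two forming bonds compare? The forecaster expected them to be unequal. It reasoned that approach to C3 would be hindered since that carbon was becoming fully substituted and carried the tether. C6 and C9 should bond more readily as unsubstituted terminal carbons. The forecaster expected C6-C9 to be clearly the shorter distance and C7-C3 to be noticeably longer.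

Where on the path should the saddle point lie? The forecaster expected the pi system to be only partly reorganized at that point, and the saddle point should then sit around the middle.

Now the calculation, and first the height of the climb. What follows is free energy (harmonic, 1 M) at ωB97X-D/def2-SVP on geometries from B3LYP-D3(BJ)/def2-SVP in the gas phase, with each barrier counted from the reactant at its lowest located minimum, wherever nothing else is named. The calculation gives a barrier of 30.8 kcal/mol above the reactant at its lowest located minimum, in free energy (harmonic, 1 M) at ωB97X-D/def2-SVP//B3LYP-D3(BJ)/def2-SVP in the gas phase. The blind forecast of 30.0 kcal/mol for the barrier in free energy (harmonic, 1 M) above the reactant at its lowest located minimum at ωB97X-D/def2-SVP//B3LYP-D3(BJ)/def2-SVP in the gas phase proved 0.8 kcal/mol too low, which counts as a hit. Beyond the saddle point comes a reaction energy that comes to -31.5 kcal/mol between the reactant and the product, each at its lowest located minimum, in free energy (harmonic, 1 M) at ωB97X-D/def2-SVP//B3LYP-D3(BJ)/def2-SVP in the gas phase.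

Next, the two forming bonds. The optimised structure has C6-C9 measuring 2.25 Å at the transition state. The forecast of 2.15 Å for C6-C9 proved 0.10 Å too short, which counts as a hit. The other new bond appears as C7-C3 measuring 2.25 Å. The forecast of 2.45 Å for C7-C3 proved 0.20 Å too long. Set side by side, C6-C9 at the transition state, 2.25 Å, and C7-C3, 2.25 Å, are about the same. The finished ring bonds are C6-C9 measuring 1.54 Å at the product end of the path and C7-C3 measuring 1.55 Å.

The last question is how far along the path the saddle point lies. The saddle point carries a single imaginary frequency of 477i cm-1, and the path runs in one stage. For what comes next, by bond order is meant the Wiberg bond order in the IAO basis, by charge the IAO charge, at B3LYP-D3(BJ)/def2-SVP. The forming bonds appear as C6-C9 with a bond order of 0.38 at the transition state and C7-C3 with a bond order of 0.32. Turning to the old bonds, the diene chain shows C4-C5 with a bond order of 1.37, C6-C4 with a bond order of 1.51 and C5-C7 with a bond order of 1.49. The alkene partner has C9-C3 with a bond order of 1.50. In terms of progress, C6-C9 has covered 38% of the way to its product bond order, and C7-C3 has covered 33% of the way to its product bond order. On average the two forming bonds stand at 36% of their change in bond order. The blind forecast that the transition state would be central does not hold: this is an early transition state.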